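Start at the reactant end, with nothing taken on trust but the drawing: `N#CC[N:3]=[N+:9]=[N-:7].COC(OC)/[CH:8]=[CH:2]/C>>COC(OC)[C@H:8]1[N:7]=[N:9][N:3](CC#N)[C@@H:2]1C`.

On the left stand two separate molecules. In the azide the three nitrogens run in a chain, N3, N9, N7: N9 carries a formal plus charge, N7 a formal minus charge, and N3 is joined through a methylene carbon to the cyano group. In the alkene, C2 and C8 share the double bond and each carries one hydrogen; C2 also bears a methyl group, and C8 bears a carbon with two methoxy groups. The drawing has the alkene as its trans isomer. On the right, N3, N9, N7, C8 and C2 make up a five-membered ring. Read across the arrow, two bonds form, N3-C2 and N7-C8. C2-C8 drops to a single bond, and N3-N9 drops to a single bond. N7 and N9 are drawn with a double bond on both sides, and the formal charges are gone. The atoms to watch are the two ends of the azide chain, N3 and N7, and the two alkene carbons, C2 and C8; the drawing pairs N3 with C2 and N7 with C8.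

The step drawn here, read from left to right, is a 1,3-dipolar cycloaddition of an azide to an alkene.

Energies and distances lie outside the drawing, and for those a sceptic asks the calculation. Energies are given in electronic energy at B3LYP-D3(BJ)/def2-SVP in the gas phase and a barrier is counted from the complex of the two partners, unless something else is named. By bond order is meant the Wiberg bond order in the IAO basis, by charge the IAO charge.

At the start of the stretch in which the bonds change, how much space separates N3 from C2, and N7 from C8, and where does the energy stand? The calculation finds that the point at 2% of the stretch of the path in which the bonds change has an electronic energy at B3LYP-D3(BJ)/def2-SVP in the gas phase of 10.5 kcal/mol above the complex of the two partners, with 2.56 Å for N3-C2 (bond order 0.05), 2.60 Å for N7-C8 (0.05).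

Where does the transition state lie? The transition state is reached at 42% of the stretch of the path in which the bonds change. How much of the change in bond order have the forming bonds made there? The two forming bonds have made 33% of their change in bond order at the transition state, on average: by that measure (under 40% early, over 60% late) it is early; where it lies on the way, in per cent of the stretch, is another measure. How high does it stand? The climb to it comes out as an 18.1 kcal/mol barrier in electronic energy above the complex of the two partners at B3LYP-D3(BJ)/def2-SVP in the gas phase. Beside it stands a 22.5 kcal/mol barrier in electronic energy above the complex of the two partners at ωB97M-V/def2-TZVP//B3LYP-D3(BJ)/def2-SVP in the gas phase. The path runs in one stage.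

Back to the labels: N3 with C2, N7 with C8. What separates these atoms at the next point worth checking, and where does the energy stand there? The point at 48% of the stretch of the path in which the bonds change has an electronic energy at B3LYP-D3(BJ)/def2-SVP in the gas phase of 17.7 kcal/mol above the complex of the two partners, with 2.15 Å for N3-C2 (bond order 0.35), 2.08 Å for N7-C8 (0.43). The point at 48% of that stretch is not the path's end: its energy stands 41.7 kcal/mol above the minimum at the product end of the path. For the whole step there is a reaction energy that comes to -24.0 kcal/mol in electronic energy between the minima at the two ends of the path at B3LYP-D3(BJ)/def2-SVP in the gas phase.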